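Good, let us put the step on the board and read it slowly: `FC(F)(F)/[N:3]=[CH:2]/[CH:8]=[CH:5]\[CH3:1]>>FC(F)(F)[NH:3]/[CH:2]=[CH:8]\[CH:5]=[CH2:1]`. We begin at the left, with the nitrogen N3. It carries the trifluoromethyl group and it is double-bonded to the imine carbon C2. Next to C2 stands C8, and C8 is double-bonded to C5. C5 in turn carries the methyl group, whose carbon is C1, and one of the three hydrogens on C1 is named H1. So the chain of heavy atoms runs C1, C5, C8, C2, N3: five atoms, with H1 on C1 at one end and the trifluoromethyl group on N3 at the other. On the right-hand side the same chain stands with N3 holding the former H1 beside the trifluoromethyl group, and C1 is a methylene end.

As drawn, from left to right, this step is a [1,5] sigmatropic shift of hydrogen from a methyl group, cis to the imine carbon and facing the lone pair of nitrogen, to the nitrogen of a 1-azadiene, giving a dienamine.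

Let us write down what has to change. One bond forms, H1-N3, and one bond breaks, H1-C1. In the drawing the rest of the chain swaps its double bonds: C2-N3 drops to a single bond, C5-C8 drops to a single bond, C8-C2 rises to a double bond, and C1-C5 rises to a double bond. The trifluoromethyl group stays on N3 on both sides of the arrow, and C2, C8 and C5 each hold one hydrogen on both sides.

Now we walk along the path from the reactant end. Unless something else is named, an energy here is an electronic energy at B3LYP-D3(BJ)/def2-SVP in the gas phase and a barrier is counted from the minimum at the reactant end of the path. The bond orders are of Wiberg's kind, in the IAO basis. Our eyes stay on H1 and on its two partners, N3 and C1. In the calculation, the point at 5% of the stretch of the path in which the bonds change has an electronic energy at B3LYP-D3(BJ)/def2-SVP in the gas phase of 10.7 kcal/mol above the minimum at the reactant end of the path, with 1.88 Å for H1-N3 (bond order 0.06), 1.10 Å for H1-C1 (0.87).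

How high is the barrier on this path? We find a barrier that comes to 26.3 kcal/mol above the minimum at the reactant end of the path, in electronic energy at B3LYP-D3(BJ)/def2-SVP in the gas phase. Right beside it stands a barrier that comes to 29.4 kcal/mol above the minimum at the reactant end of the path, in electronic energy at ωB97M-V/def2-TZVP//B3LYP-D3(BJ)/def2-SVP in the gas phase. The path runs in one stage.

Where does the transition state lie? 44% of the stretch of the path in which the bonds change lies before the transition state. Is the transition state early, central or late? Early or late is judged here by the bond orders: on average the two forming and breaking bonds have come 51% of their way at the transition state (early under 40%, late over 60%), which makes it central; the place on the way, in per cent of the stretch, is a second measure.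

Then we look again at H1-N3 and H1-C1. On these two bonds, the point at 76% of the stretch of the path in which the bonds change has an electronic energy at B3LYP-D3(BJ)/def2-SVP in the gas phase of 13.4 kcal/mol above the minimum at the reactant end of the path, with 1.04 Å for H1-N3 (bond order 0.78), 1.79 Å for H1-C1 (0.09).

The point at 76% of that stretch is not the path's end: its energy stands 11.4 kcal/mol above the minimum at the product end of the path. The calculation gives a reaction energy of 2.0 kcal/mol between the minima at the two ends of the path, in electronic energy at B3LYP-D3(BJ)/def2-SVP in the gas phase.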